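Which bonds have to be made, and which have to change, in `O=[C:7]=[CH2:9].CC(C)[C:4](C)=[C:5]=O>>CC(C)[C@:4]1(C)[C:7](=O)[CH2:9][C:5]1=O`?

The step drawn here, read from left to right, is a [2+2] cycloaddition of two ketenes to a cyclobutane-1,3-dione.

Two bonds form, C9-C5 and C7-C4, and each joins a carbon of one molecule to a carbon of the other. No bond breaks outright. C9-C7 drops to a single bond, and C4-C5 drops to a single bond. No hydrogen changes its carbon.

What does each molecule bring to these bonds? The molecule that holds C7 and C9 is the unsubstituted ketene. C9 is its methylene end, with two hydrogens and a double bond to C7, and C7 carries the oxygen through a second double bond. The molecule that holds C4 and C5 is a disubstituted ketene. C4 bears a methyl group and an isopropyl group and has a double bond to C5, and C5 carries the oxygen in the same way.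

Which end meets which? The pairing runs crosswise. C9, the methylene end of one ketene, bonds to C5, the oxygen-bearing carbon of the other. C7, the oxygen-bearing carbon of the unsubstituted ketene, bonds to C4, the substituted end of its partner.

What is new in the product? A four-membered ring of carbon atoms runs C4, C5, C9, C7. C4 now bears four carbon substituents, its methyl group, its isopropyl group and the ring carbons C5 and C7. C9 is a ring methylene that links C5 and C7, and both of these are ketone carbons with their double bonds to oxygen intact.

Gas phase, electronic energies, barriers from the separated molecules; the geometries come from B3LYP-D3(BJ)/def2-SVP. This step's barrier reads 18.8 kcal/mol at B3LYP-D3(BJ)/def2-SVP and 23.3 kcal/mol at ωB97M-V/def2-TZVP, a move by +4.5 kcal/mol. The 99 steps of its class computed alike show +4.6 kcal/mol in the median for that change, eight of ten between +3.6 kcal/mol and +5.9 kcal/mol: this step lies inside that span. What to allow for on a next step of this class computed alike: 1.3 kcal/mol around the barrier at B3LYP-D3(BJ)/def2-SVP with the class's median added, as in eight of ten or more of these steps. For this step the sum is 23.4 kcal/mol and the barrier at ωB97M-V/def2-TZVP 23.3 kcal/mol: 0.1 kcal/mol apart, within the allowance; taken as it is, the barrier at B3LYP-D3(BJ)/def2-SVP misses that at ωB97M-V/def2-TZVP by 4.5 kcal/mol; this step is itself among the 99 steps counted.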